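The bonds to be made and broken can be read off the reaction as drawn, `C[N+:2](=[CH2:4])[N-:3]C(=O)c1ccccc1.C[C:9]#[CH:5]>>C[N:2]1[CH2:4][CH:5]=[C:9](C)[N:3]1C(=O)c1ccccc1`. C4-C5 forms and N3-C9 forms, and these two new bonds close a ring. C4-N2 drops to a single bond. C5-C9 is a triple bond on the left of the drawing and a double bond in the product. No bond is drawn as breaking outright. On the left, N2 carries a positive formal charge and N3 a negative one. The product is drawn without charges. Its five-membered ring holds N2, C4, C5, C9 and N3, with a methyl group on C9 and the benzoyl group on N3.

As drawn, from left to right, this step is a 1,3-dipolar cycloaddition of an azomethine imine to an alkyne.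

How high is the barrier to making C4-C5 and N3-C9? The saddle point and the minima on both sides were optimised at B3LYP-D3(BJ)/def2-SVP, and every other level here is a single point on those structures. Here the level is B3LYP-D3(BJ)/def2-SVP in the gas phase, energies are told in electronic energy and a barrier is measured from the separated molecules, save where something else is named. For this step the calculation finds a barrier that comes to 8.3 kcal/mol in electronic energy above the separated molecules at B3LYP-D3(BJ)/def2-SVP in the gas phase.

What separates the two sides of the reaction in energy? Between reactants and product stands a reaction energy of -60.0 kcal/mol in electronic energy between the separate, relaxed molecules of the two sides at B3LYP-D3(BJ)/def2-SVP in the gas phase.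

What does M06-2X/6-311+G(d,p) give for the same saddle point? Here the step carries a barrier that comes to 12.7 kcal/mol in electronic energy above the separated molecules at M06-2X/6-311+G(d,p)//B3LYP-D3(BJ)/def2-SVP in the gas phase. For the two sides, the same single points yield a reaction energy of -57.1 kcal/mol in electronic energy between the separate, relaxed molecules of the two sides at M06-2X/6-311+G(d,p)//B3LYP-D3(BJ)/def2-SVP in the gas phase. With B3LYP-D3(BJ)/def2-SVP as the reference, M06-2X/6-311+G(d,p)//B3LYP-D3(BJ)/def2-SVP gives a barrier, counted from the separated molecules, that is 4.4 kcal/mol higher, in electronic energy in the gas phase.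

Which numbers come with M06-2X/def2-TZVP, where the basis set differs from that of the last level? The saddle point now carries a barrier that comes to 14.4 kcal/mol in electronic energy above the separated molecules at M06-2X/def2-TZVP//B3LYP-D3(BJ)/def2-SVP in the gas phase. The two sides stand apart by a reaction energy of -55.6 kcal/mol in electronic energy between the separate, relaxed molecules of the two sides at M06-2X/def2-TZVP//B3LYP-D3(BJ)/def2-SVP in the gas phase. With B3LYP-D3(BJ)/def2-SVP as the reference, M06-2X/def2-TZVP//B3LYP-D3(BJ)/def2-SVP gives a barrier, counted from the separated molecules, that is 6.1 kcal/mol higher, in electronic energy in the gas phase.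

What of ωB97X-D/6-311+G(d,p), another name on the basis set met before? These single points return a barrier that comes to 12.8 kcal/mol in electronic energy above the separated molecules at ωB97X-D/6-311+G(d,p)//B3LYP-D3(BJ)/def2-SVP in the gas phase. Reactants and product are then separated by a reaction energy of -59.5 kcal/mol in electronic energy between the separate, relaxed molecules of the two sides at ωB97X-D/6-311+G(d,p)//B3LYP-D3(BJ)/def2-SVP in the gas phase. With B3LYP-D3(BJ)/def2-SVP as the reference, ωB97X-D/6-311+G(d,p)//B3LYP-D3(BJ)/def2-SVP gives a barrier, counted from the separated molecules, that is 4.5 kcal/mol higher, in electronic energy in the gas phase.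

One level remains open, PBE0-D3(BJ)/def2-TZVP, and it shares its basis set with the second level of this series. What does it give? The step comes out with a barrier that comes to 9.8 kcal/mol in electronic energy above the separated molecules at PBE0-D3(BJ)/def2-TZVP//B3LYP-D3(BJ)/def2-SVP in the gas phase. Its figure for the two sides is a reaction energy of -62.3 kcal/mol in electronic energy between the separate, relaxed molecules of the two sides at PBE0-D3(BJ)/def2-TZVP//B3LYP-D3(BJ)/def2-SVP in the gas phase. With B3LYP-D3(BJ)/def2-SVP as the reference, PBE0-D3(BJ)/def2-TZVP//B3LYP-D3(BJ)/def2-SVP gives a barrier, counted from the separated molecules, that is 1.5 kcal/mol higher, in electronic energy in the gas phase.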